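Start with the drawings, before any number. One partner is a ketene, `O=[C:3]=[CH:1]Cl` in the chloro member and `O=[C:3]=[CH:1]F` in the fluoro member. The other is the same methylcyclopropene in both, `C[C:9]1=[CH:8]C1`. In it C9 bears the methyl group and C8 bears a hydrogen. What has to happen? C3-C9 forms and C1-C8 forms, and a four-membered ketone ring is fused onto the three-membered ring, as in `C[C@:9]12C[C@H:8]1[C@H:1](Cl)[C:3]2=O`. Where does the one change sit? The halogen stands directly on C1, an atom that receives a new bond, and next to C3.

What would you say from the structures alone? A forecaster reasoned that negative character would gather on C1, right where the halogen is. It argued that the lone pairs of fluorine would repel such a filled carbon orbital, while chlorine was thought to take up adjacent negative charge. It also reasoned that fluorine would donate into the free ketene and steady the starting material, whereas chlorine would do so weakly, but this premise is mistaken: fluorine is known to destabilise a ketene, and more than chlorine does. The forecaster expected the chloro member to have the lower barrier, by a clear margin.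

A word on conventions: energies are given in electronic energy at ωB97M-V/def2-TZVP//B3LYP-D3(BJ)/def2-SVP in the gas phase, unless something else is named, and a barrier is counted from the separated molecules. As to which member it is, the blind forecast that the chloro member would have the lower barrier does not hold: the barrier in electronic energy above the separated molecules at ωB97M-V/def2-TZVP//B3LYP-D3(BJ)/def2-SVP in the gas phase for the chloro member, 15.8 kcal/mol, is higher than that for the fluoro member, 9.1 kcal/mol. On the size of the difference, the blind forecast of 2.0 kcal/mol for the gap by which the chloro member would lie below the other, both barriers taken in electronic energy above the separated molecules at ωB97M-V/def2-TZVP//B3LYP-D3(BJ)/def2-SVP in the gas phase, came out 8.7 kcal/mol too large. Going from one member to the other, the barrier in electronic energy above the separated molecules at ωB97M-V/def2-TZVP//B3LYP-D3(BJ)/def2-SVP in the gas phase of the fluoro member lies 6.7 kcal/mol below that of the chloro member.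

Now look at the two saddle points, bond by bond. You need to know that the bond orders are of Wiberg's kind, in the IAO basis, at B3LYP-D3(BJ)/def2-SVP. The halogen stands on C1, and the bond to ask about is C1-C8. In the optimised structures, C1-C8 at the transition state of the chloro member, 2.83 Å, is longer than that bond at the transition state of the fluoro member, 2.78 Å. Which bond has come further in each member? For chlorine, at the transition state of the chloro member, C3-C9 is further along than C1-C8, and for fluorine, at the transition state of the fluoro member, C3-C9 is further along than C1-C8. How evenly do the bonds change? The calculation finds that the synchronicity at the transition state of the chloro member, 0.43, and that at the transition state of the fluoro member, 0.45, are about the same. Counting both forming bonds, the mean share of their change in bond order that the two forming bonds have made at the transition state of the chloro member, 38%, is larger than that at the transition state of the fluoro member, 32%, and the transition state is early in both members. Where does the step end? At the product side, the reaction energy in electronic energy between the separate, relaxed molecules of the two sides at ωB97M-V/def2-TZVP//B3LYP-D3(BJ)/def2-SVP in the gas phase for the chloro member, -59.5 kcal/mol, is higher than that for the fluoro member, -66.4 kcal/mol.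

That leaves the bond at the carbonyl carbon, where C3-C9 at the transition state of the fluoro member, 1.80 Å, is longer than that bond at the transition state of the chloro member, 1.74 Å. Does this distance go along with the barrier here? In this pair the lower barrier in electronic energy above the separated molecules at ωB97M-V/def2-TZVP//B3LYP-D3(BJ)/def2-SVP in the gas phase goes with the longer C3-C9 distance at the transition state.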